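Which bonds have to be made and which change in `C[CH:9]=[C:2]=O.C[C:6]1=[CH:5]C1>>C[C@H:9]1[C:2](=O)[C@H:5]2C[C@@:6]12C`, and what does each reacting atom bear in the product? The step drawn here, read from left to right, is a [2+2] cycloaddition of a ketene with an alkene to a cyclobutanone. The bonds to be made are C9-C6 and C2-C5, and each joins a carbon of one molecule to a carbon of the other. Two bonds form and none is severed: C9-C2 drops to a single bond, and C5-C6 drops to a single bond.

The ketene `C[CH:9]=[C:2]=O` has two cumulated double bonds, C9-C2 and the carbon-oxygen bond, with C2 between C9 and the oxygen. C2 bears no hydrogen and no alkyl group. C9 bears one methyl group and one hydrogen.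

The alkene `C[C:6]1=[CH:5]C1` is a cyclopropene. C5, C6 and one methylene carbon form a three-membered ring, and the double bond C5-C6 is part of that ring. C6 bears a methyl group and C5 bears a hydrogen. The methylene carbon is bonded to both C5 and C6, and no bond to it changes as drawn. The pairing joins the methyl-bearing end of the ketene, C9, to the methyl-bearing ring carbon, C6, and the carbon next to the oxygen, C2, to the hydrogen-bearing ring carbon, C5.

The product `C[C@H:9]1[C:2](=O)[C@H:5]2C[C@:6]21C` holds one new ring, a four-membered ring of C9, C2, C5 and C6, fused to the three-membered ring at C5-C6. C2 is now a ketone carbon, C9 bears its methyl group and hydrogen, C5 its hydrogen and C6 its methyl group, and C9, C5 and C6 are drawn as stereocentres.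

B3LYP-D3(BJ)/def2-SVP, gas phase, for energies, geometries and harmonic frequencies alike; in this class two molecules meet at the saddle point, and both barriers count from the separated molecules. The energy that vibrations keep at absolute zero, the zero-point energy, differs between starting point and saddle point: that difference is added. 10.6 kcal/mol in electronic energy, 11.8 kcal/mol with zero-point energy: a correction of +1.2 kcal/mol. 86 reactions of the class are counted: their median correction is +1.4 kcal/mol, and four of five run from +0.9 kcal/mol to +1.9 kcal/mol. Among these reactions a correction of +1.4 kcal/mol brought the electronic barrier to the one with zero-point energy, within a margin of 0.5 kcal/mol, in at least four cases in five. Here: 12.0 kcal/mol by the sum, 11.8 kcal/mol by the calculation: 0.2 kcal/mol apart, inside the margin.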